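`CC(C)[C:6]1=[C:9](Cl)[C:2](=[O:8])[C:1](=[O:4])[O:5]1>>CC(C)[C:6]([C:9](Cl)=[C:2]=[O:8])=[O:5].[C-:1]#[O+:4]`

`Cl[C:9]1=[C:6](c2ccccn2)[O:5][C:1](=[O:4])[C:2]1=[O:8]>>[O+:4]#[C-:1].Cl[C:9]([C:6](c1ccccn1)=[O:5])=[C:2]=[O:8]`

Taken from left to right as drawn, the one reaction is a loss of carbon monoxide from a furan-2,3-dione to an alpha-oxoketene and so is the other.

The isopropyl member and the 2-pyridyl member have the same five-membered ring on the left-hand side: O5, C1, C2, C9 and C6 in sequence, with exocyclic oxygens O4 on C1 and O8 on C2, a chlorine on C9, and a double bond between C9 and C6. On the right-hand side of each stand two molecules: carbon monoxide, made of C1 and O4, and an open-chain ketene in which C6 carries O5 and C9 joins C6 to C2. Two ring bonds are gone, O5-C1 and C1-C2, and the ring is open. O5-C6 rises to a double bond, C2-C9 rises to a double bond, and C1-O4 rises to a triple bond. C9-C6 drops to a single bond. The one changed group stands on C6: an isopropyl group, bound through its central carbon, in the isopropyl member, and a 2-pyridyl group, bound through the ring carbon next to the ring nitrogen, in the 2-pyridyl member. On the left-hand side C6 is a ring atom; on the right-hand side it is the ketone carbon. On each side the group sits directly on this atom, whose bonds change. Neither broken bond touches C6; O5, an end of O5-C1, is its neighbour.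

What is compared throughout is the reaction energy at B3LYP-D3(BJ)/def2-SVP in the gas phase; two reaction energies within 1.0 kcal/mol of each other are too close to call; otherwise the more negative one is named as the lower; both reaction energies are defined alike: the difference between the separate, relaxed molecules of the two sides, with the left-hand side subtracted; the same structures, optimised at B3LYP-D3(BJ)/def2-SVP, are used for both kinds of energy, and the harmonic frequencies come from that level; free energy is meant at 298.15 K, with each molecule as an ideal gas at 1 atm; where one molecule becomes two, vibration is traded for the free motion of a further molecule, and the entropy so gained puts the reaction energy in free energy below the electronic one.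

The reaction energies in electronic energy are 25.3 kcal/mol (the isopropyl member) and 27.8 kcal/mol (the 2-pyridyl member): the isopropyl member is lower in reaction energy by 2.5 kcal/mol.

In free energy the reaction energy of the isopropyl member is 10.2 kcal/mol and that of the 2-pyridyl member 11.3 kcal/mol; the two differ by 1.1 kcal/mol, with the isopropyl member the lower.

The difference, the 2-pyridyl member's reaction energy less the isopropyl member's, is what a formal exchange would cost or give: the 2-pyridyl member's reaction forwards together with the isopropyl member's backwards.

The isopropyl member's reaction energy shifts by -15.1 kcal/mol between electronic energy and free energy; the 2-pyridyl member's shifts by -16.5 kcal/mol: the difference goes from +2.5 kcal/mol to +1.1 kcal/mol, a change of 1.4 kcal/mol.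

For 341 pairs from 235 reactions of the class, 0.3 kcal/mol is the median size of a difference's change, 15.7 kcal/mol that of a reaction energy's shift; in eight pairs out of ten the change is 0.6 kcal/mol or less; 196 pairs can be ranked in electronic energy, and in free energy the ranking is unchanged in 188, reversed in none and lost, as too close, in 8; this pair was itself counted.

If a further pair from the class is to be judged, no correction is applied: the difference in electronic energy is taken over in free energy, and eight times out of ten that misses by 0.6 kcal/mol or less; in 188 of the 196 ranked pairs the lower member stays the same; one reaction energy alone shifts by 15.7 kcal/mol in the median, at least double the 0.3 kcal/mol of a difference; the counts compare one setting with the other and give no verdict on the harmonic treatment.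

This pair: a change of 1.4 kcal/mol in the difference, outside the 0.6 kcal/mol that covers eight pairs in ten; in electronic energy as in free energy, the lower reaction energy belongs to the isopropyl member.

How often such an estimate holds was counted on some computed cases of the class; for further cases it may hold less often.

With the geometries unchanged, a better level, ωB97M-V/def2-TZVP, gives electronic reaction energies of +19.0 kcal/mol for the isopropyl member and +20.0 kcal/mol for the 2-pyridyl member. By those values the two reaction energies are too close to rank. In free energy, by the same corrections as above, they become +3.9 kcal/mol for the isopropyl member and +3.5 kcal/mol for the 2-pyridyl member, so there the two reaction energies are too close to rank.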